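`C[Si:4](C)(C)[O:2]/[CH:1]=[CH:3]\[CH:8]=[N:7]\C1CC1`

A trimethylsilyl group sits on O2, and O2 sits on C1, one end of the carbon-carbon double bond between C1 and C3. C3 is joined by a single bond to C8, and C8 carries a double bond to N7. N7 bears a cyclopropyl group. C1, C3 and C8 each carry one hydrogen and no other substituent. One end of this chain is a silyl enol ether and the other end is an imine, with five atoms running from O2 to N7 and the silicon Si4 hanging on the oxygen end.

The reaction as drawn is `C[Si:4](C)(C)[O:2]/[CH:1]=[CH:3]\[CH:8]=[N:7]\C1CC1>>C[Si:4](C)(C)[N:7](C1CC1)/[CH:8]=[CH:3]\[CH:1]=[O:2]`.

One molecule goes in and one comes out, and the two are isomers. Neither drawing carries a formal charge. The silicon changes ends: N7-Si4 forms and O2-Si4 breaks. The four bonds of the chain answer to that. C1-O2 rises to a double bond, and C8-C3 rises to a double bond. C3-C1 drops to a single bond, and N7-C8 drops to a single bond. Read along the chain, single and double bonds have traded places. The oxygen end is now an aldehyde, with O2 bearing no silicon. The nitrogen end now has N7 bonded to three groups: Si4, the cyclopropyl group and C8. Nothing else changes its bonds. The three methyl groups stay on Si4, the cyclopropyl group stays on N7, and every carbon keeps its hydrogen.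

How high is the barrier for this silicon shift?

Energies are electronic, at B3LYP-D3(BJ)/def2-SVP; the barrier is counted from the minimum at the reactant end of the path; each number in a solvent rests on single points at the gas-phase geometries and is set against the gas phase; 0.5 kcal/mol or less counts as about the same.

For the passage of Si4 from O2 to N7 the calculation finds a barrier of 10.1 kcal/mol in the gas phase.

In the conductor-like model acetonitrile lowers the barrier by 1.3 kcal/mol and toluene lowers it by 0.7 kcal/mol.

In SMD acetonitrile lowers the barrier by 1.2 kcal/mol and toluene lowers it by 0.5 kcal/mol: the second counts as about the same as in the gas phase.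

For each solvent the two continuum models, the conductor-like one and SMD, give barriers within 0.5 kcal/mol of each other.

By charge is meant the IAO charge.

The labelled atoms as drawn are the silicon Si4, the oxygen O2, the chain carbons C1, C3 and C8, and the nitrogen N7; at them N7-Si4 forms, O2-Si4 breaks, C1-O2 and C8-C3 rise to double bonds, and C3-C1 and N7-C8 drop to single bonds.

Signs aside, the labelled atoms bear about as much charge at the transition state as at the reactant end of the path.

Of every 100 steps computed alike whose labelled atoms bear about as much charge, signs aside, at the transition state, acetonitrile in the conductor-like model lowers the barrier in 48, leaves it about the same in 35 and raises it in 17: this step is one of the 48 with the lower barrier; in SMD acetonitrile lowers this step's barrier.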